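How high is the barrier of the step `CC(C)/[CH:5]=[S+:7]/[O-:1].O=C(C(F)(F)F)[CH:2]=[CH2:6]>>CC(C)[C@@H:5]1[S:7][O:1][C@@H:2](C(=O)C(F)(F)F)[CH2:6]1` at each level of theory in the calculation, and what shift separates each level from the level of the geometry?

Two bonds have to be made, C5-C6 and O1-C2. The drawing marks no bond as broken outright: C5-S7 drops to a single bond, and C6-C2 drops to a single bond. In the structures on the left, C5 carries the isopropyl group and is joined to S7, which carries O1; C6 is the methylene end of the alkene, and C2 carries the trifluoroacetyl group. On the right, S7 stays bonded to both C5 and O1, and the new bonds link the two molecules. The step drawn here, read from left to right, is a 1,3-dipolar cycloaddition of a sulfine (a thiocarbonyl oxide) to an alkene. At the saddle point the reacting atoms form a ring of five atoms; the transition state is exo with respect to the trifluoroacetyl group and s-cis at the carbonyl group on C2. The saddle point and the minima on both sides were optimised at B3LYP-D3(BJ)/def2-SVP, and each further level is a single point on those geometries.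

How high does the saddle point stand above the separated molecules, and what energy lies between the two sides of the step? Energies are given in electronic energy at B3LYP-D3(BJ)/def2-SVP in the gas phase, unless something else is named, and a barrier is counted from the separated molecules. The optimised saddle point carries a barrier in electronic energy above the separated molecules at B3LYP-D3(BJ)/def2-SVP in the gas phase that comes to 2.5 kcal/mol. For the two sides the calculation finds a -43.2 kcal/mol reaction energy in electronic energy between the separate, relaxed molecules of the two sides at B3LYP-D3(BJ)/def2-SVP in the gas phase.

Two further levels remain. What does ωB97M-V/def2-TZVP give in its turn? Its single point yields a barrier in electronic energy above the separated molecules at ωB97M-V/def2-TZVP//B3LYP-D3(BJ)/def2-SVP in the gas phase that comes to 15.0 kcal/mol. Between the two sides stands a -33.9 kcal/mol reaction energy in electronic energy between the separate, relaxed molecules of the two sides at ωB97M-V/def2-TZVP//B3LYP-D3(BJ)/def2-SVP in the gas phase. In electronic energy in the gas phase, the change from B3LYP-D3(BJ)/def2-SVP to ωB97M-V/def2-TZVP//B3LYP-D3(BJ)/def2-SVP raises the barrier, counted from the separated molecules, by 12.5 kcal/mol.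

The same two questions remain for the last single point. It yields a barrier in electronic energy above the separated molecules at ωB97X-D/6-311+G(d,p)//B3LYP-D3(BJ)/def2-SVP in the gas phase that comes to 11.1 kcal/mol. For the two sides the computed value is a -39.5 kcal/mol reaction energy in electronic energy between the separate, relaxed molecules of the two sides at ωB97X-D/6-311+G(d,p)//B3LYP-D3(BJ)/def2-SVP in the gas phase. In electronic energy in the gas phase, the change from B3LYP-D3(BJ)/def2-SVP to ωB97X-D/6-311+G(d,p)//B3LYP-D3(BJ)/def2-SVP raises the barrier, counted from the separated molecules, by 8.6 kcal/mol.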